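Read from the structures as drawn, the diene `F/[CH:9]=[CH:2]/[CH:1]=[CH2:8]` carries a fluorine on C9, while its other terminus, C8, is an unsubstituted methylene end. The partner `C[N:5]=[O:7]` has a methyl group on N5, and O7 bears nothing beyond its double bond to nitrogen. In the product `C[N:5]1[CH2:8][CH:1]=[CH:2][C@H:9](F)[O:7]1` nitrogen is joined to the methylene carbon and oxygen to the fluorine-bearing carbon. C8-N5 forms and C9-O7 forms. C8-C1 drops to a single bond, as does C2-C9, and C1-C2 rises to a double bond. N5-O7 drops to a single bond and stays in the ring of the product. At the saddle point the reacting atoms form a ring of six atoms, and the arrangement located is the exo one.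

How high does this saddle point lie, and how does the answer depend on what is being counted? A convention is needed at this point: energies are given in electronic energy at ωB97M-V/def2-TZVP//B3LYP-D3(BJ)/def2-SVP in the gas phase, unless something else is named, and a barrier is counted from the separated molecules. Under it the computed climb is a 20.8 kcal/mol barrier in electronic energy above the separated molecules at ωB97M-V/def2-TZVP//B3LYP-D3(BJ)/def2-SVP in the gas phase.

The kind of energy is taken up next. With vibrational ground-state energy included, the calculation finds a 23.1 kcal/mol barrier in electronic energy with zero-point energy above the separated molecules at ωB97M-V/def2-TZVP//B3LYP-D3(BJ)/def2-SVP in the gas phase. The thermal terms lead to a 21.9 kcal/mol barrier in enthalpy above the separated molecules at ωB97M-V/def2-TZVP//B3LYP-D3(BJ)/def2-SVP in the gas phase. For the step to the enthalpy, counted from the bare energy, going from electronic energy to enthalpy at B3LYP-D3(BJ)/def2-SVP in the gas phase raises the barrier, counted from the separated molecules, by 1.1 kcal/mol. The free energy is a different matter: going from electronic energy to free energy (harmonic, 1 atm) at B3LYP-D3(BJ)/def2-SVP in the gas phase raises the barrier, counted from the separated molecules, by 15.1 kcal/mol. The resulting quantity is a 35.9 kcal/mol barrier in free energy (harmonic, 1 atm) above the separated molecules at ωB97M-V/def2-TZVP//B3LYP-D3(BJ)/def2-SVP in the gas phase.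

That value treats every vibration as a harmonic oscillator. In the treatment after Grimme, the entropy of each vibration is placed between that of a harmonic oscillator and that of a free rotor, moving toward the rotor as the vibration becomes softer, while zero-point energy and enthalpy remain harmonic. With this treatment the same saddle point shows a 36.0 kcal/mol barrier in free energy (low modes after Grimme, 1 atm) above the separated molecules at ωB97M-V/def2-TZVP//B3LYP-D3(BJ)/def2-SVP in the gas phase.

What do other levels give on the same geometries? Side by side, with the saddle point and the minima on both sides kept as optimised at B3LYP-D3(BJ)/def2-SVP, the barrier in electronic energy above the separated molecules in the gas phase comes to 10.6 kcal/mol at B3LYP-D3(BJ)/def2-SVP, 20.2 kcal/mol at M06-2X/def2-TZVP, 13.2 kcal/mol at PBE0-D3(BJ)/def2-TZVP, 20.2 kcal/mol at ωB97X-D/def2-TZVP and 20.8 kcal/mol at ωB97M-V/def2-TZVP. Expressed as differences, set against B3LYP-D3(BJ)/def2-SVP, PBE0-D3(BJ)/def2-TZVP//B3LYP-D3(BJ)/def2-SVP raises the barrier, counted from the separated molecules, by 2.6 kcal/mol, both in electronic energy in the gas phase. For a second functional, set against B3LYP-D3(BJ)/def2-SVP, M06-2X/def2-TZVP//B3LYP-D3(BJ)/def2-SVP raises the barrier, counted from the separated molecules, by 9.6 kcal/mol, both in electronic energy in the gas phase. Likewise, set against B3LYP-D3(BJ)/def2-SVP, ωB97X-D/def2-TZVP//B3LYP-D3(BJ)/def2-SVP raises the barrier, counted from the separated molecules, by 9.6 kcal/mol, both in electronic energy in the gas phase.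

One choice remains, the standard state. Keeping the harmonic entropies, the calculation yields a 34.0 kcal/mol barrier in free energy (harmonic, 1 M) above the separated molecules at ωB97M-V/def2-TZVP//B3LYP-D3(BJ)/def2-SVP in the gas phase. With the low modes handled after Grimme, the value obtained is a 34.1 kcal/mol barrier in free energy (low modes after Grimme, 1 M) above the separated molecules at ωB97M-V/def2-TZVP//B3LYP-D3(BJ)/def2-SVP in the gas phase.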